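I begin where the forecaster began, with nothing but the two drawings. The reactant is `[H]\N=[C:5](/[N:6]=[C:8](C)\[CH:2]=N\[H])[N:7](C)C` and the product is `[H]/N=[C:2](/[CH:8](C)[N:6]=[C:5]=N)[N:7](C)C`.

I read the bonds off the drawings. H2 sits on C2 in the reactant and on C8 in the product. So C2-H2 breaks and C8-H2 forms. C2 and C8 are neighbours. The dimethylamino nitrogen N7 is bonded to C5 in the reactant and to C2 in the product. So N7-C5 breaks and N7-C2 forms. Four bonds, one step, one molecule on each side. The reacting atoms form a ring of six atoms at the saddle point.

Now the forecaster's reasoning. The forecaster pictured two shifts at once, a hydrogen shift between neighbouring carbons and an amino shift over a span of four atoms. The forecaster mistakenly judged both shifts to be of a forbidden type for a closed-shell molecule; such shifts can be allowed, depending on how many electrons take part. It reasoned that the lone pair on the amino nitrogen would help somewhat, and that the imino nitrogen on C2 could take up electron density as the hydrogen departs. The forecaster thought neither effect could rescue a step that should break the conjugation of the chain. The barrier was therefore expected to be very high.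

For the geometry, the forecaster pictured H2 bridging the two carbons about evenly, so the bond to C2 should be stretched but not gone. It reasoned that carbon-nitrogen bonds form late next to a hydrogen transfer, so N7-C2 should be only partly made. The forecaster thought reactant and product would be about equally stable, so the transition state should be central.

That is the forecast. Now I ask what the saddle point looks like. The calculation gives lengths of 1.51 Å for C8-H2 and 1.60 Å for N7-C2 and 1.41 Å for C2-H2 and 1.56 Å for N7-C5 at the transition state.

I want bond orders next, and I fix what they mean: bond orders are Wiberg bond orders in the IAO basis and charges are IAO charges, at B3LYP-D3(BJ)/def2-SVP on the data set's geometries. For the nitrogen, the calculation gives an N7-C2 bond order of 0.75 at the transition state and an N7-C5 bond order of 0.79. For the hydrogen, it gives a C2-H2 bond order of 0.40 and a C8-H2 bond order of 0.35. On how far the two nitrogen bonds have come: N7-C2 has made 69% of its change in bond order, and N7-C5 has made 22% of its change in bond order. On the two bonds to H2: C2-H2 has made 56% of its change in bond order, and C8-H2 has made 38% of its change in bond order. I take the overall figure too: on average the four forming and breaking bonds stand at 46% of their change in bond order. The calculation also gives a synchronicity of 0.77 at the transition state.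

Now the energies. I state the convention once: barriers are counted from the reactant as the data set optimised it on its own; unless something else is named they are given in electronic energy, in the gas phase, at B3LYP-D3/TZVP. Bond orders and charges are ours, at B3LYP-D3(BJ)/def2-SVP on the geometries of the RGD1 data set; the energies are that set's own, at B3LYP-D3/TZVP; the set assigned the saddle point to this reaction with a trained classifier, and it reports no path followed from it at a DFT level. The calculation gives a barrier in electronic energy at B3LYP-D3/TZVP in the gas phase (above the reactant as the data set optimised it on its own) that comes to 57.9 kcal/mol. For the two sides it gives a reaction energy of -3.2 kcal/mol in electronic energy at B3LYP-D3/TZVP in the gas phase (between the molecules of the two sides, each as the data set optimised it on its own). For the way back it gives a reverse barrier of 61.2 kcal/mol in electronic energy at B3LYP-D3/TZVP in the gas phase (above the product as the data set optimised it on its own).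

I go through the verdicts one by one. On the hydrogen's old bond: the blind forecast of 1.35 Å for C2-H2 at the transition state came out 0.06 Å too short, which counts as a hit. On the new bond to nitrogen: the forecast of 1.90 Å for N7-C2 came out 0.30 Å too long. On the position of the saddle point: the blind forecast that the transition state would be central holds: this is a central transition state. On the height: the blind forecast of 75.0 kcal/mol for the barrier in electronic energy at B3LYP-D3/TZVP in the gas phase (above the reactant as the data set optimised it on its own) came out 17.1 kcal/mol too high.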